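`C[C:1](C)=[C:5]=O.O=[C:8]=[CH:7]c1cccs1`

Which bonds have to be made and broken here, and between which of the atoms C1, C5, C7 and C8? Here is the step as drawn: `C[C:1](C)=[C:5]=O.O=[C:8]=[CH:7]c1cccs1>>C[C:1]1(C)[C:5](=O)[C@H:7](c2cccs2)[C:8]1=O`. As drawn, from left to right, this step is a [2+2] cycloaddition of two ketenes to a cyclobutane-1,3-dione.

What do you have on the left? Two separate molecules. One is dimethylketene, `C[C:1](C)=[C:5]=O`, and it brings C1 and C5, joined by a double bond. The other is a ketene with a thiophene ring, `O=[C:8]=[CH:7]c1cccs1`, and it brings C7 and C8, also joined by a double bond. And on the right? One molecule, `CC1(C)C(=O)C(c2cccs2)C1=O`, built on a ring of four carbons.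

Now, which bonds are new? C1-C8 forms, from the terminal carbon of one ketene to the carbonyl carbon of the other. C5-C7 forms, from the carbonyl carbon of the one to the terminal carbon of the other. What is gone? You lose no link between two atoms outright; you lose one bond of each double bond. C1-C5 drops to a single bond, and C7-C8 drops to a single bond.

What sits at these four atoms? C1 carries two methyl groups. C7 carries one hydrogen and the thiophene ring, attached through the ring carbon next to sulfur. C5 and C8 each hold a double-bonded oxygen.

The class is one in which two molecules become one; each reaction energy is the difference between the separate, relaxed molecules of the two sides: what the product side has, less what the reactant side has; the level is B3LYP-D3(BJ)/def2-SVP in the gas phase, for geometries and harmonic frequencies too. In electronic energy the reaction energy is -28.9 kcal/mol, with zero-point energy -25.6 kcal/mol: this step's correction comes to +3.3 kcal/mol. Every vibration keeps some energy even at absolute zero, its zero-point energy; one molecule made from two has more vibrations than the two had together. Leaving the class aside and counting all 22,029 computed steps in which two molecules become one, none larger than 28 non-hydrogen atoms, +4.5 kcal/mol is the median correction, and from +3.4 kcal/mol to +5.6 kcal/mol lie four in five; a step of an unknown class can go by this: add 4.5 kcal/mol to its electronic reaction energy, give or take 1.1 kcal/mol. That margin comes from the classes counted, most of them cycloadditions, and holds less often outside them. In this one class 52 steps are counted: median correction +3.4 kcal/mol, four fifths of them between +3.2 kcal/mol and +3.7 kcal/mol; this step lies inside that range. On a further step of the class the estimate of the reaction energy with zero-point energy is its electronic reaction energy plus 3.4 kcal/mol, give or take 0.3 kcal/mol, as far as that range reaches from the median; such a margin covers the correction alone and says nothing of how accurate either reaction energy is. The coarser rule, worked on this step, gives -24.4 kcal/mol where the calculation has -25.6 kcal/mol: 1.2 kcal/mol apart, outside the coarser rule's margin of 1.1 kcal/mol. With the class's median instead, -28.9 kcal/mol plus 3.4 kcal/mol makes -25.5 kcal/mol, 0.1 kcal/mol away from the computed -25.6 kcal/mol, inside the class's margin of 0.3 kcal/mol; here the class's rule comes nearer.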